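Two new bonds have to be made in `CO/[CH:4]=[CH:9]/[CH:1]=[CH2:5].Clc1ccccc1[CH:3]=[O:7]>>CO[C@H:4]1[CH:9]=[CH:1][CH2:5][C@H:3](c2ccccc2Cl)[O:7]1`: C5-C3 and C4-O7. Nothing is drawn as broken outright; C3-O7, C5-C1 and C9-C4 each drop to a single bond, and C1-C9 rises to a double bond. Let us read the atoms off the board. C5 is the methylene end of the chain, and C4 is the carbon at its other end, the one that carries the methoxy group. C3 is the aldehyde carbon, joined to the benzene ring with the chlorine on it, and O7 is its oxygen. C5 joins to C3 and C4 joins to O7, so the chain and the aldehyde close up into a six-membered ring with O7 in it. In the product, C4 and C3 are both bonded to O7.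

The step drawn here, read from left to right, is a hetero-Diels-Alder reaction of a diene with a heterodienophile.

We work with structures optimised at B3LYP-D3(BJ)/def2-SVP: the saddle point and the minima on both sides. Every other level here is a single point on those geometries. At the saddle point the reacting atoms form a ring of six atoms, and the shape is exo.

What is open? How high is the barrier at the level of the geometries, and how far does that number differ at the other levels, with those geometries kept? What does each level give for the reaction energy?

The setting, unless another is named: electronic energy, B3LYP-D3(BJ)/def2-SVP, the gas phase, with a barrier measured from the separated molecules.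

We begin with the two levels whose names change the basis set alone. Going from B3LYP-D3(BJ)/def2-SVP to B3LYP-D3(BJ)/6-31G(d)//B3LYP-D3(BJ)/def2-SVP, in electronic energy in the gas phase, moves the barrier, counted from the separated molecules, by 0.4 kcal/mol: the two values count as about the same. The second level of that pair comes next. Going from B3LYP-D3(BJ)/def2-SVP to B3LYP-D3(BJ)/def2-TZVP//B3LYP-D3(BJ)/def2-SVP, in electronic energy in the gas phase, raises the barrier, counted from the separated molecules, by 3.7 kcal/mol.

Now the levels that carry another functional in their names. The next name on the board keeps the basis set we took up at the start of this list. Going from B3LYP-D3(BJ)/def2-SVP to M06-2X/6-31G(d)//B3LYP-D3(BJ)/def2-SVP, in electronic energy in the gas phase, raises the barrier, counted from the separated molecules, by 1.7 kcal/mol. Another functional comes with the basis set of the second level on our list. Going from B3LYP-D3(BJ)/def2-SVP to PBE0-D3(BJ)/def2-TZVP//B3LYP-D3(BJ)/def2-SVP, in electronic energy in the gas phase, moves the barrier, counted from the separated molecules, by 0.4 kcal/mol: the two values count as about the same. The final name carries the basis set of the geometries themselves. Going from B3LYP-D3(BJ)/def2-SVP to ωB97X-D/def2-SVP//B3LYP-D3(BJ)/def2-SVP, in electronic energy in the gas phase, raises the barrier, counted from the separated molecules, by 2.8 kcal/mol.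

With the shifts on the board, we write down the barriers themselves, starting from the level of the geometries and keeping the order of our list. With the saddle point and the minima on both sides kept as optimised at B3LYP-D3(BJ)/def2-SVP, the barrier in electronic energy above the separated molecules in the gas phase comes to 14.5 kcal/mol at B3LYP-D3(BJ)/def2-SVP, 14.1 kcal/mol at B3LYP-D3(BJ)/6-31G(d), 18.2 kcal/mol at B3LYP-D3(BJ)/def2-TZVP, 16.2 kcal/mol at M06-2X/6-31G(d), 14.9 kcal/mol at PBE0-D3(BJ)/def2-TZVP and 17.3 kcal/mol at ωB97X-D/def2-SVP.

Now the other end of the step, the product `CO[C@H]1C=CC[C@H](c2ccccc2Cl)O1` set against `C=C/C=C/OC` and `O=Cc1ccccc1Cl` as separate molecules. The step on the board carries a reaction energy that comes to -27.0 kcal/mol in electronic energy between the separate, relaxed molecules of the two sides at B3LYP-D3(BJ)/def2-SVP in the gas phase. Next on our list stands a reaction energy that comes to -27.0 kcal/mol in electronic energy between the separate, relaxed molecules of the two sides at B3LYP-D3(BJ)/6-31G(d)//B3LYP-D3(BJ)/def2-SVP in the gas phase. Then comes a reaction energy that comes to -20.5 kcal/mol in electronic energy between the separate, relaxed molecules of the two sides at B3LYP-D3(BJ)/def2-TZVP//B3LYP-D3(BJ)/def2-SVP in the gas phase. With another functional in the name, we write a reaction energy that comes to -34.6 kcal/mol in electronic energy between the separate, relaxed molecules of the two sides at M06-2X/6-31G(d)//B3LYP-D3(BJ)/def2-SVP in the gas phase. The list goes on with a reaction energy that comes to -30.4 kcal/mol in electronic energy between the separate, relaxed molecules of the two sides at PBE0-D3(BJ)/def2-TZVP//B3LYP-D3(BJ)/def2-SVP in the gas phase. It closes with a reaction energy that comes to -33.1 kcal/mol in electronic energy between the separate, relaxed molecules of the two sides at ωB97X-D/def2-SVP//B3LYP-D3(BJ)/def2-SVP in the gas phase.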